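`C=C[C:1](C(=O)OC)=[N+:8]=[N-:7].c1coc([C:2]#[CH:4])n1`

Let us begin with what stands on the board. C1 is the carbon of the diazo unit, and it also carries an ester group and a vinyl group, with N8 and then N7 running out from it. In the other molecule the triple bond joins C2 and C4. C2 carries a five-membered ring holding one oxygen and one nitrogen, and C4 carries a hydrogen. We write the whole step out: `C=C[C:1](C(=O)OC)=[N+:8]=[N-:7].c1coc([C:2]#[CH:4])n1>>C=C[C@@:1]1(C(=O)OC)[N:8]=[N:7][CH:4]=[C:2]1c1ncco1`. The step drawn here, read from left to right, is a 1,3-dipolar cycloaddition of a diazo compound to an alkyne. Two bonds form, C1-C2 and N7-C4, and a five-membered ring closes with N8 and N7 side by side in it. C1 ends up as a ring carbon that still holds the ester group and the vinyl group.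

What height should we put on this from the structures alone? The forecaster reasoned that the ester and vinyl groups on C1 would tame the dipole. It expected them to raise the cost of bending that dipole for ring closure. The ring on C2 should extend conjugation along the triple bond and make the alkyne a slightly better partner than a bare one. The forecaster expected a barrier above that of unsubstituted partners because the dipole would be delocalized. The forecaster reasoned that trading the pi bonds for two new bonds would make the step downhill. It expected the lost conjugation at C1 and the closing of a small ring to temper that gain.

Let us fix one convention: here the level is ωB97M-V/def2-TZVP//B3LYP-D3(BJ)/def2-SVP in the gas phase, energies are told in electronic energy and a barrier is measured from the separated molecules, save where something else is named. The climb comes out as a barrier of 18.5 kcal/mol above the separated molecules, in electronic energy at ωB97M-V/def2-TZVP//B3LYP-D3(BJ)/def2-SVP in the gas phase. On that height, the blind forecast of 14.0 kcal/mol for the barrier in electronic energy above the separated molecules at ωB97M-V/def2-TZVP//B3LYP-D3(BJ)/def2-SVP in the gas phase came out 4.5 kcal/mol too low.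

Where we begin the count is a choice too. The two partners can meet in a complex, and that minimum is a starting point of its own. From there the calculation has a barrier of 25.2 kcal/mol above the complex of the two partners, in electronic energy at ωB97M-V/def2-TZVP//B3LYP-D3(BJ)/def2-SVP in the gas phase. How far apart do the two zeros lie? Counted from the complex of the two partners the barrier in electronic energy at B3LYP-D3(BJ)/def2-SVP in the gas phase is 9.5 kcal/mol higher than counted from the separated molecules. Keep basis-set superposition in mind: with a double-zeta basis, partners that sit close use each other's basis functions, so the complex and the saddle point both come out a few kcal/mol too low relative to the separated molecules.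

Next we keep the structures and change the method. Level after level on the same structures (the saddle point and the minima on both sides, from B3LYP-D3(BJ)/def2-SVP), the barrier in electronic energy above the separated molecules in the gas phase reads 13.1 kcal/mol at B3LYP-D3(BJ)/def2-SVP, 22.0 kcal/mol at B3LYP/6-31G(d), 11.8 kcal/mol at B3LYP-D3(BJ)/6-31G(d), 21.7 kcal/mol at ωB97X-D/def2-TZVP and 18.5 kcal/mol at ωB97M-V/def2-TZVP. Let us write the shifts on the board one by one. Start with the first alternative: with B3LYP-D3(BJ)/def2-SVP as the reference, B3LYP/6-31G(d)//B3LYP-D3(BJ)/def2-SVP gives a barrier, counted from the separated molecules, that is 8.9 kcal/mol higher, in electronic energy in the gas phase. On the line below it, with B3LYP-D3(BJ)/def2-SVP as the reference, B3LYP-D3(BJ)/6-31G(d)//B3LYP-D3(BJ)/def2-SVP gives a barrier, counted from the separated molecules, that is 1.3 kcal/mol lower, in electronic energy in the gas phase. And on the last line, with B3LYP-D3(BJ)/def2-SVP as the reference, ωB97X-D/def2-TZVP//B3LYP-D3(BJ)/def2-SVP gives a barrier, counted from the separated molecules, that is 8.6 kcal/mol higher, in electronic energy in the gas phase.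

Where does the step lead? The step has a -47.4 kcal/mol reaction energy between the separate, relaxed molecules of the two sides, in electronic energy at ωB97M-V/def2-TZVP//B3LYP-D3(BJ)/def2-SVP in the gas phase. The blind forecast of -42.0 kcal/mol for the reaction energy in electronic energy between the separate, relaxed molecules of the two sides at ωB97M-V/def2-TZVP//B3LYP-D3(BJ)/def2-SVP in the gas phase came out 5.4 kcal/mol too high. The path has a -39.6 kcal/mol reaction energy between the minima at the two ends of the path, in electronic energy at ωB97M-V/def2-TZVP//B3LYP-D3(BJ)/def2-SVP in the gas phase. The path also has a -34.1 kcal/mol reaction energy between the minima at the two ends of the path, in electronic energy at B3LYP-D3(BJ)/def2-SVP in the gas phase.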